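Look at the reactant `C=[C:1]=[C:3](C)[CH:4](O)[CH:5]=O` and ask what sits around the reacting atoms. C1 is the middle carbon of an allene: it is doubly bonded to a terminal methylene group on one side and to C3 on the other. C3 carries a methyl group and a single bond to C4. C4 carries a hydrogen, a hydroxyl group and the formyl carbon C5. Now look at the product `C=[C:1]([CH:5]=O)/[C:3](C)=[CH:4]\O`. The formyl group stands on C1, the hydroxyl group stays on C4, and the methyl group stays on C3.

Which bonds have to change between the two drawings? C4-C5 breaks. C1-C5 forms. C3-C1 drops to a single bond, and C3-C4 rises to a double bond. Count the atoms involved: C1, C3, C4 and C5, so the reacting atoms make a ring of four at the saddle point. The formyl group is handed from one end of a three-carbon unit to the other.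

What would you expect from the drawings alone? A forecaster who saw only the structures reasoned that an acyl carbon should migrate with some ease, since its carbonyl group could help to carry it. The forecaster judged that the allene carbon should take up the group readily. It reasoned that such a shift of a carbon group should nonetheless cost a good deal, and that the loss of the cumulated double bonds and the conjugation developing in the product should bring the cost down. On the geometry, the forecaster expected both partial bonds to be long. The forecaster argued that the carbonyl group would stabilise the migrating carbon and that the hydroxyl group would push C4 toward an enol, so the old bond should be further along than the new one.

Now to the saddle point itself. How long are the two partial bonds there? In the calculation, C4-C5 at the transition state, 2.03 Å, and C1-C5, 2.05 Å, are about the same. On the breaking bond: the blind forecast of 2.08 Å for C4-C5 at the transition state was 0.05 Å too long, which counts as a hit. On the forming bond: the forecast of 2.20 Å for C1-C5 was 0.15 Å too long, which counts as a hit.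

Lengths alone do not tell you how much bonding is left, and for that you need bond orders; the bond orders are of Wiberg's kind, in the IAO basis and the charges are IAO charges, at B3LYP-D3(BJ)/def2-SVP on the data set's geometries. The calculation gives a C4-C5 bond order of 0.39 at the transition state and a C1-C5 bond order of 0.41. Set against each bond's own change between reactant and product, C4-C5 has made 60% of its change in bond order, and C1-C5 has made 38% of its change in bond order. On the two changing bonds: the blind forecast that C4-C5 would be further along than C1-C5 at the transition state holds: at the transition state, C1-C5 is less advanced than C4-C5. What of the carbon skeleton below the migrating group? The calculation finds a C3-C1 bond order of 1.24 at the transition state and a C3-C4 bond order of 1.23. Does the saddle point look like the reactant or like the product? On average, the two forming and breaking bonds have made 49% of their change in bond order on average at the transition state, and the transition state is central. Is the migrating carbon charged? The calculation puts 0.22 e on C5 at the transition state, with -0.12 e on C1 and 0.03 e on C4.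

Only now do we ask about energy, and a convention comes before the numbers: what follows is electronic energy at B3LYP-D3/TZVP in the gas phase wherever nothing else is named, with each barrier counted from the reactant as the data set optimised it on its own. The RGD1 data set gives the energies, at B3LYP-D3/TZVP; ours, on the set's geometries, are the bond orders and charges, at B3LYP-D3(BJ)/def2-SVP; the set assigned the saddle point to this reaction with a trained classifier, and it reports no path followed from it at a DFT level. The data set lists this step in the opposite direction: the side told here as the reactant is the one that it lists as the product, and the barrier told here is counted from the data set's own energies of the saddle point and of that side.

How high is the climb? The calculation gives a 52.6 kcal/mol barrier in electronic energy at B3LYP-D3/TZVP in the gas phase (above the reactant as the data set optimised it on its own). On the barrier: the blind forecast of 36.0 kcal/mol for the barrier in electronic energy at B3LYP-D3/TZVP in the gas phase (above the reactant as the data set optimised it on its own) was 16.6 kcal/mol too low. How do the two sides compare? The calculation gives a -15.0 kcal/mol reaction energy in electronic energy at B3LYP-D3/TZVP in the gas phase (between the molecules of the two sides, each as the data set optimised it on its own). And the way back? For that the calculation gives a reverse barrier in electronic energy at B3LYP-D3/TZVP in the gas phase (above the product as the data set optimised it on its own) that comes to 67.6 kcal/mol.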